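Student: What happens when `[N-]=[N+]=[N-]` meets `CC(=O)[CH2:5][Br:7]`, and how high is the barrier?

On seeing the structures, the forecaster thought of a substitution at a saturated carbon, with the anion expected to come in from the side of C5 opposite the bromine. The forecaster reasoned that a primary carbon would leave the way open. It reasoned that the neighbouring ketone group should stabilise the five-coordinate arrangement at C5. The forecaster judged the nucleophile and the leaving group to be good ones, so that the intrinsic barrier should stay small. It thought that counting from the complex of the two molecules would add something to the barrier. For the geometry, the forecaster pictured the bond to bromine as stretched beyond its normal length, and it pictured the new bond to nitrogen as still longer than its final value. The forecaster judged the two changes to be of like degree, so that the transition state should be central.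

Now to what the drawn structures demand and what the calculation gives. The whole change is `[N-:4]=[N+:8]=[N-:3].CC(=O)[CH2:5][Br:7]>>CC(=O)[CH2:5][N:4]=[N+:8]=[N-:3].[Br-:7]`. N4-C5 forms and C5-Br7 breaks, and the bromine ends as a free anion. To have names for the two molecules: partner A is `[N-:4]=[N+:8]=[N-:3]`, which bears N3, N4 and N8, and partner B is `CC(=O)[CH2:5][Br:7]`, which bears C5 and Br7. As for the course of the path, the path runs in one stage, and the saddle point on it carries a single imaginary frequency of 427i cm-1. The three reacting atoms stand with an angle N4-C5-Br7 of 177° at the transition state.

Take the new bond. The optimised saddle point has N4-C5 measuring 2.17 Å at the transition state, against N4-C5 measuring 1.46 Å at the product end of the path. On this distance, the blind forecast of 2.15 Å for N4-C5 at the transition state is 0.02 Å shorter than the calculated value and counts as a hit. The bond to the leaving group comes next: the path starts with C5-Br7 measuring 2.00 Å at the reactant end of the path and reaches C5-Br7 measuring 2.43 Å at the transition state. The forecast of 2.45 Å for C5-Br7 is 0.02 Å longer than the calculated value and counts as a hit.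

Lengths alone do not tell how far the bonding has changed, and for that we need bond orders. A word on what they mean here: the bond orders are of Wiberg's kind, in the IAO basis and the charges are IAO charges, at B3LYP-D3(BJ)/ma-def2-SVP (with p functions on hydrogen). By this measure N4-C5 has covered 28% of the way to its product bond order at the transition state, while C5-Br7 has covered 48% of the way to its product bond order. Put into one figure, on average the two forming and breaking bonds stand at 38% of their change in bond order. Concerning the place of the saddle point along the path, the blind forecast that the transition state would be central does not hold: the saddle point is early.

The charges tell where the electrons have gone by then. Bromine carries -0.11 e on Br7 at the reactant end of the path and -0.53 e on Br7 at the transition state. Nitrogen carries -0.61 e on N4 at the reactant end of the path and -0.50 e on N4 at the transition state. Over whole molecules, partner A has given up 0.37 e of charge at the transition state.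

Now your second question, the height. One convention beforehand: unless something else is named, an energy here is a free energy (low modes after Grimme, 1 M) at PBE0-D3(BJ)/def2-TZVP on geometries from B3LYP-D3(BJ)/ma-def2-SVP (with p functions on hydrogen) in a conductor-like polarizable continuum model of acetonitrile, and a barrier is counted from the complex of the two partners; the geometries were optimised in that medium too. It helps to ask what each molecule pays to reach its shape at the saddle point, and here the electronic distortion energy of partner A at B3LYP-D3(BJ)/ma-def2-SVP (with p functions on hydrogen) in a conductor-like polarizable continuum model of acetonitrile, 0.4 kcal/mol, is smaller than that of partner B, 18.3 kcal/mol. Against that cost stands an electronic interaction energy of -14.0 kcal/mol between the two distorted partners at the transition state at B3LYP-D3(BJ)/ma-def2-SVP (with p functions on hydrogen) in a conductor-like polarizable continuum model of acetonitrile. The reaction as a whole comes with a -22.9 kcal/mol reaction energy in free energy (low modes after Grimme, 1 M) between the minima at the two ends of the path at PBE0-D3(BJ)/def2-TZVP//B3LYP-D3(BJ)/ma-def2-SVP (with p functions on hydrogen) in a conductor-like polarizable continuum model of acetonitrile. The choice of functional matters for the climb, and one of the others yields a barrier in free energy (low modes after Grimme, 1 M) above the complex of the two partners at ωB97X-D/def2-TZVP//B3LYP-D3(BJ)/ma-def2-SVP (with p functions on hydrogen) in a conductor-like polarizable continuum model of acetonitrile that comes to 14.2 kcal/mol. The climb you asked about comes out as a barrier in free energy (low modes after Grimme, 1 M) above the complex of the two partners at PBE0-D3(BJ)/def2-TZVP//B3LYP-D3(BJ)/ma-def2-SVP (with p functions on hydrogen) in a conductor-like polarizable continuum model of acetonitrile that comes to 9.9 kcal/mol. Here the blind forecast of 16.0 kcal/mol for the barrier in free energy (low modes after Grimme, 1 M) above the complex of the two partners at PBE0-D3(BJ)/def2-TZVP//B3LYP-D3(BJ)/ma-def2-SVP (with p functions on hydrogen) in a conductor-like polarizable continuum model of acetonitrile lies 6.1 kcal/mol over the calculated value.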